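`C=[C:1]([O:4]C)/[C:9](N)=[C:2](\C)O`

The ring in which the bonds of this step change is the ring of four reacting atoms at the saddle point, C1, O4, C2 and C9, and the reaction as drawn is `C=[C:1]([O:4]C)/[C:9](N)=[C:2](\C)O>>C=[C:1]=[C:9](N)[C@@:2](C)(O)[O:4]C`. A carbon-oxygen bond forms, a carbon-oxygen bond breaks, a carbon-carbon single bond becomes a double bond and a carbon-carbon double bond becomes a single bond: this step and the other members of its class, steps that start from one molecule, taken from two public data sets and computed anew, share this pattern of bonds. The class takes in which changing bonds share an atom and leaves out all else in a structure; in size the members go up to 10 non-hydrogen atoms.

The reactant is an open-chain diene. One of its double bonds joins C1 to a methylene carbon, the other joins C9 to C2, and a single bond links C1 to C9. C1 carries a methoxy group through O4, whose second bond goes to a methyl carbon. C9 carries an amino group. C2 carries a methyl group and a hydroxyl group. Of the three reacting carbons, C9 is the one bonded to both of the others, while O4 is bonded to C1 alone and has no bond to C2 as drawn.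

In the step, C2-O4 forms and C1-O4 breaks. C9-C2 drops to a single bond, and C1-C9 rises to a double bond. The product is an allene. C1 is its middle carbon, with double bonds to the methylene carbon and to C9 and no other group. C9, an end of the allene, bears the amino group and C2. C2 now bears four different groups, namely methyl, hydroxyl, methoxy through O4, and C9, and it is drawn as a stereocentre of one configuration.

One level throughout, B3LYP-D3(BJ)/def2-SVP, geometries and harmonic frequencies included; 298.15 K, an ideal gas at 1 atm; in this class one molecule passes through the saddle point; each barrier is taken from the minimum at the reactant end of the path. A Gibbs free energy of activation adds to the electronic barrier the changes in zero-point energy, thermal enthalpy and, times minus the temperature, entropy. In electronic energy the barrier is 69.2 kcal/mol, in free energy 67.7 kcal/mol: this step's correction comes to -1.5 kcal/mol. Over 284 counted steps of the class: a median correction of -2.2 kcal/mol, -3.3 kcal/mol to -0.7 kcal/mol for four in five; this step's correction lies inside that range. With 2.2 kcal/mol taken off, the electronic barrier met the barrier in free energy within 1.5 kcal/mol in at least four of five counted steps; the same serves for a further step of the class. Here: 67.0 kcal/mol with the median correction, 67.7 kcal/mol by the calculation: 0.7 kcal/mol apart, inside the margin.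

How often such an estimate holds was counted on some computed cases of the class; for further cases it may hold less often.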